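`C/N=[C:9](O)/[C:7](=[CH:1]/C)[NH2:2]>>C/N=[C:9](\O)[CH:1](C)[C-:7]=[NH2+:2]`

Of the carbon atoms of the enamine unit and the nitrogen atom of its amino group, whose charge changes most toward the negative on the way to the transition state?

As drawn, the reactant is an enamine whose amino-bearing carbon also holds a hydroxy imidate group with a methyl group on its nitrogen. In the product that group sits on the neighbouring carbon, the one with the methyl group, and an iminium unit with a formally anionic carbon is left. C9-C1 forms and C9-C7 breaks.

The IAO charges on the labelled atoms, at B3LYP-D3(BJ)/def2-SVP, in e, each at the reactant end of the path, at the transition state and at the product end: N2 -0.50, -0.40, -0.32; C7 0.08, -0.05, -0.16; C9 0.34, 0.35, 0.37; C1 -0.20, -0.11, -0.14.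

C7 is the alkene carbon that bears the amino group in the reactant, drawn with a formal negative charge in the product, and on the way to the transition state C7 has become more negative by 0.13 e: the largest such shift among the labelled atoms.

Bond by bond, the Wiberg order (IAO basis, at B3LYP-D3(BJ)/def2-SVP) at the reactant end of the path, the transition state, the product end: C9-C1 0.02, 0.65, 0.95; C9-C7 1.02, 0.64, 0.03; C7-N2 1.15, 1.37, 1.68; C7-C1 1.70, 1.21, 1.02.

C9, the carbon of the hydroxy imidate group, is the atom common to the two bonds that form or break, and at the transition state C9-C1, which forms, has gone through 68% of its change in bond order, the most among the bonds that form or break, and C9-C7, which breaks, through 38%, the least.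

The synchronicity at the transition state is 0.72: it is counted only over the bonds that form or break (C9-C1 and C9-C7), not over those that only change their order, and 1 would mean that all of them have gone through the same share of their change in bond order.

In the mode that belongs to the single imaginary frequency of 389i cm-1 at the transition state, C9-C7 has the largest share of the stretching of the two forming and breaking bonds: 65%.

Three of the changing bonds end at C7, the atom that the migrating group leaves. Added up over the changing bonds that end at one atom, the Wiberg orders at the reactant end of the path, at the transition state and at the product end come to: C7 (C9-C7, C7-N2 and C7-C1): 3.87, 3.22, 2.73, at the transition state neither lowest nor highest by as much as 0.10.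

For this migration of the imidate group from C7 to C1 the calculation gives a 66.9 kcal/mol barrier in electronic energy above the minimum at the reactant end of the path at ωB97M-V/def2-TZVP//B3LYP-D3(BJ)/def2-SVP in the gas phase.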